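The reactant `C[CH2:6][C@@H:9](C)[O:5][CH3:7]` is a plain dialkyl ether. C9 carries a methyl group, the ethyl group that begins at C6, one hydrogen and the oxygen O5. On the other side of O5 sits the methyl carbon C7, and H7 is one of its hydrogens. Only alkyl groups stand on or next to the reacting atoms.

What has to happen is read from `C[CH2:6][C@@H:9](C)[O:5][CH3:7]>>C[CH3:6].C[CH:9]=[O+:5][CH2-:7]`. C6-C9 breaks and C7-H7 breaks, while C6-H7 forms. The ethyl group leaves as `CC`. What remains, `[CH2-:7][O+:5]=[CH:9]C`, is drawn with a double bond from C9 to a positively charged O5 and with a negative charge on C7.

What would one expect from these structures alone? The forecaster reasoned that nothing in the molecule would steady the charges of the remaining fragment. It reasoned that the products should therefore lie very high and that the barrier should lie above them still. The forecaster judged the cleavage of C6-C9 to be the costliest event and expected that bond to stretch before H7 began to move toward C6. The forecaster thought that the costly product side would govern the saddle point, so it expected a late transition state. The forecaster pictured a continuous motion and so expected a path in a single stage.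

Two conventions are needed to follow the path. For the energies, barriers are counted from the minimum at the reactant end of the path; unless something else is named they are given in electronic energy, in the gas phase, at B3LYP-D3(BJ)/def2-SVP. For the bonds, the bond orders are of Wiberg's kind, in the IAO basis.

Where do the three bonds stand a quarter of the way through? The place to look is the distance between C6 and C9, and beside it the gap from C6 to H7: at 25% of the stretch of the path in which the bonds change the electronic energy at B3LYP-D3(BJ)/def2-SVP in the gas phase is 60.7 kcal/mol above the minimum at the reactant end of the path, with C6-H7 at 2.07 Å (bond order 0.03), C7-H7 at 1.10 Å (0.92), C6-C9 at 2.21 Å (0.79).

The next thing to watch is H7 itself, between its two carbon atoms. Where is the top of the path? The transition state comes at 63% of the stretch of the path in which the bonds change. At that place the hydrogen is found between C7 and C6: at 63% of the stretch of the path in which the bonds change the electronic energy at B3LYP-D3(BJ)/def2-SVP in the gas phase is 89.5 kcal/mol above the minimum at the reactant end of the path, with C6-H7 at 1.36 Å (bond order 0.51), C7-H7 at 1.42 Å (0.45), C6-C9 at 2.46 Å (0.33).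

How high is the climb, then? The path's own top corresponds to an 89.5 kcal/mol barrier in electronic energy above the minimum at the reactant end of the path at B3LYP-D3(BJ)/def2-SVP in the gas phase. A single-point energy on the same geometries yields a 97.4 kcal/mol barrier in electronic energy above the minimum at the reactant end of the path at ωB97M-V/def2-TZVP//B3LYP-D3(BJ)/def2-SVP in the gas phase. On the height, the blind forecast of 85.0 kcal/mol for the barrier in electronic energy above the minimum at the reactant end of the path at B3LYP-D3(BJ)/def2-SVP in the gas phase lies 4.5 kcal/mol under the calculated value.

Now the position of the saddle point. The blind forecast that the transition state would be late does not hold: judged by how far the bond changes have come, the transition state is central.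

Does the path pause anywhere between the two ends? The forecast that the path would run in one stage holds: the path has a single stage.

There remains the sequence of the bond changes. For the carbon-carbon bond, C6-C9 is half changed at 56% of the stretch of the path in which the bonds change. For the new bond to hydrogen, C6-H7 is half changed at 62% of that stretch. The blind forecast that C6-C9 would change before C6-H7 along the path has the numbers leaning for it: they put C6-C9 ahead, though not by enough on every measure for a firm call.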